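`CC(C)(C1CC1)[C:7]#[CH:4].C[BH:3]C>>CC(C)(C1CC1)[C:7](=[CH2:4])[B:3](C)C`

`CC(C)(c1ccco1)[C:7]#[CH:4].C[BH:3]C>>CC(C)(c1ccco1)[C:7](=[CH2:4])[B:3](C)C`

Read from left to right, both reactions drawn here are of one class: each is a hydroboration of an alkyne by a free monomeric borane, boron and hydrogen adding to one side over four centres.

The single change between the two structures is the ring on the quaternary carbon of the alkyne: the cyclopropyl member carries a three-membered carbon ring there, and the 2-furyl member carries a five-membered furan ring, joined through the ring carbon next to its oxygen. That quaternary carbon also bears two methyl groups. In each member the alkyne is terminal: C4 carries one hydrogen, and C7 is bonded to the quaternary carbon. The partner in both reactions is dimethylborane, in which B3 carries two methyl groups and the hydrogen H3. The same bonds change in both reactions: C7-B3 forms, C4-H3 forms and B3-H3 breaks. The C7-C4 triple bond drops to a double bond. The varied ring sits on the carbon next to C7, so it stands on no reacting atom, and the carbon that bears it keeps all four of its bonds. Each product is a vinylborane with a methylene end at C4, which now holds the former H3, and a dimethylboryl group on C7, which stays bonded to the quaternary carbon and its ring.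

The geometries come from B3LYP-D3(BJ)/def2-SVP for both levels; for either member a barrier is the height above the separated molecules; electronic energy and the gas phase hold for every barrier here; no lower barrier is named where the two lie within 1.0 kcal/mol.

For the cyclopropyl member the barrier at M06-2X/def2-TZVP is 3.7 kcal/mol, for the 2-furyl member it is 2.6 kcal/mol, a gap of 1.1 kcal/mol with the 2-furyl member as the lower.

At ωB97M-V/def2-TZVP the calculation gives 3.4 kcal/mol for the cyclopropyl member and 2.3 kcal/mol for the 2-furyl member, a gap of 1.1 kcal/mol with the 2-furyl member as the lower.

From M06-2X/def2-TZVP to ωB97M-V/def2-TZVP the cyclopropyl member's barrier moves by -0.3 kcal/mol and the 2-furyl member's by -0.3 kcal/mol; the gap, the 2-furyl member's barrier less the cyclopropyl member's, stays at -1.1 kcal/mol: no move, to the tenth.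

Taking the counted pairs of the class together, 44 pairs of 38 reactions, the same change of level moves a barrier by 0.3 kcal/mol in the median and a pair's gap by 0.2 kcal/mol, sizes without sign; eight of ten gaps move by 0.4 kcal/mol or less; of the 26 pairs whose gap is called at M06-2X/def2-TZVP, the order is kept at ωB97M-V/def2-TZVP by 23, turned round by none and too close to call for 3; the count holds this pair too.

If a further pair of this class is in question, carry the gap over from M06-2X/def2-TZVP to ωB97M-V/def2-TZVP unchanged and allow 0.4 kcal/mol, which covers eight cases of ten; a barrier by itself moves by 0.3 kcal/mol in the median, more than a gap (0.2 kcal/mol) but less than twice as far; how true either level is lies outside these numbers.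

Here the gap moves by 0.0 kcal/mol and so lies within the 0.4 kcal/mol that eight of ten keep; and the order stands: the lower barrier is the 2-furyl member's at M06-2X/def2-TZVP and at ωB97M-V/def2-TZVP.

How often such an estimate holds was counted on some computed cases of the class; for further cases it may hold less often.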